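Up on the board we have `C[N:8]([CH3:9])[C@@H:3](C)[NH:7]N>>C/[N:8]=[CH:3]/C.N[NH:7][CH3:9]`.

The forecaster thought at once of a methyl group that would migrate across a ring of four atoms as the molecule came apart. Let us read the drawing slowly with that thought in mind. C3 carries a hydrogen, a methyl group and two nitrogens. One of these, N8, bears two methyl groups, and C9 is one of them. The other, N7, bears a hydrogen and the terminal amino group. Reading across the arrow, C9-N7 forms, C9-N8 breaks, C3-N7 breaks, and C3-N8 rises to a double bond.

What did all this suggest about the cost of the step? The forecaster pictured C9 caught between the two nitrogens in a ring made of C9, N8, C3 and N7. It reasoned that carrying a saturated carbon across such a ring should be costly. The migrating methyl would have to flatten and bind weakly to both nitrogens at once, and the ring angles and the orbital overlap should offer no relief. The forecaster argued that the new carbon-nitrogen double bond should soften this. It expected the lone pair on N8 to ease the departure of N7. It also thought that the terminal amino group would help N7 capture the methyl. The forecaster concluded that the geometric constraints would dominate the barrier all the same.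

And what should the saddle point look like? The forecaster expected C3-N7 to be well stretched and C9-N7 to be only partly formed. It pictured the methyl sitting roughly midway between the two nitrogens. The forecaster concluded that this balance of breaking and making would place the transition state centrally along the path.

Now we go to the calculation, one item at a time. We write one convention on the board for all the energies: barriers are counted from the minimum at the reactant end of the path; unless something else is named they are given in electronic energy, in the gas phase, at ωB97M-V/def2-TZVP//B3LYP-D3(BJ)/def2-SVP. We begin with the two ends of the path, which are set apart by a 10.2 kcal/mol reaction energy in electronic energy between the minima at the two ends of the path at ωB97M-V/def2-TZVP//B3LYP-D3(BJ)/def2-SVP in the gas phase. How high is the climb between them? The calculation gives an 88.6 kcal/mol barrier in electronic energy above the minimum at the reactant end of the path at ωB97M-V/def2-TZVP//B3LYP-D3(BJ)/def2-SVP in the gas phase. The blind forecast of 58.0 kcal/mol for the barrier in electronic energy above the minimum at the reactant end of the path at ωB97M-V/def2-TZVP//B3LYP-D3(BJ)/def2-SVP in the gas phase came out 30.6 kcal/mol too low.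

Next comes the geometry, and we take C3-N7, one of the two bonds that break. In the optimised structures we find C3-N7 at 1.47 Å at the reactant end of the path and then C3-N7 at 1.53 Å at the transition state. The forecast of 2.10 Å for C3-N7 came out 0.57 Å too long.

Now we look at the bond that forms. Along the path we note C9-N7 at 2.02 Å and then C9-N7 at 1.45 Å at the product end of the path. The blind forecast of 2.15 Å for C9-N7 at the transition state came out 0.13 Å too long, which counts as a hit.

That leaves the bond the methyl departs from. Here the computed path has C9-N8 at 1.45 Å at the reactant end of the path and then C9-N8 at 2.27 Å at the transition state.

One more convention goes on the board: by bond order is meant the Wiberg bond order in the IAO basis, by charge the IAO charge, at B3LYP-D3(BJ)/def2-SVP. Around the ring the calculation finds C9-N7 with a bond order of 0.47 at the transition state and C9-N8 with a bond order of 0.42. Beside these we write C3-N7 with a bond order of 0.84 and C3-N8 with a bond order of 1.14.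

What about the charges on the two nitrogens? For N8 we note -0.24 e on N8 at the reactant end of the path and then -0.47 e on N8 at the transition state. For N7 we note -0.33 e on N7 at the reactant end of the path and then -0.16 e on N7 at the transition state.

How much of each change has happened by the saddle point? C9-N7 has made 45% of its change in bond order, and C9-N8 has made 59% of its change in bond order. For the remaining bond on our list, C3-N7 has made 13% of its change in bond order. The three forming and breaking bonds have made 39% of their change in bond order on average. Let us also write down the sequence: along the path C3-N7 lags behind C9-N7, and along the path C3-N7 lags behind C9-N8. The computed path comes with a synchronicity of 0.67 at the transition state. As for the position of the saddle point along the path, the blind forecast that the transition state would be central does not hold: this is an early transition state.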